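Bonds first: in `c1cc(cc(C(/C=C/c2cc(Br)[c:3]([O-:6])cc2OC)=O)c1)N(C)C.[CH3:5][Br:9]>>c1(cc(ccc1)C(/C=C/c1c(OC)c[c:3]([O:6][CH3:5])c(c1)Br)=O)N(C)C.[Br-:9]`, O6-C5 forms and C5-Br9 breaks. In the reactants O6 carries the formal negative charge and is bonded to the ring carbon C3, while C5 is the methyl carbon bonded to Br9. In the products O6 is bonded to both C3 and C5, and Br9 stands alone as bromide. In kind, the step is a substitution of halide by an aryloxide.

What does a sceptic need to know before quoting a height for this step? Which kind of energy is meant? From which zero is it counted? How far does the number move when either choice changes?

First the terms: gas-phase electronic energy is meant, measured from the separate molecules, if nothing else is said. OrbMol v2 (a neural network potential) yielded coordinates and energies. On those terms the saddle point carries a barrier that comes to 7.7 kcal/mol above the separated molecules, in electronic energy. The barrier is that of one starting conformer.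

Is that one number the whole answer? Free energy is the next kind to examine, with the low modes treated after Grimme. That treatment places each vibration between an oscillator and a free rotor, closer to the rotor the softer the vibration. What does the change of kind do to the barrier? Free energy (298 K and 1 atm, low modes treated after Grimme) instead of electronic energy raises the barrier counted from the separated molecules by 12.1 kcal/mol. The figure to quote for that kind of energy is a barrier that comes to 19.8 kcal/mol above the isolated molecules, in free energy.

The zero needs the same scrutiny. Two partners can be counted as separate molecules or as the pair they form. How far apart do those two zeros lie? The electronic barrier is 7.5 kcal/mol higher from the two partners' complex than from the separated molecules. What, then, does the saddle point carry on the second count? It carries a barrier that comes to 15.2 kcal/mol above the partners' complex, in electronic energy. Beside it stands a barrier that comes to 17.3 kcal/mol above the complex of the two partners, in free energy. The potential was fitted to ωB97M-V/def2-TZVPD.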